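`Br[C:4]([CH:7]=[CH2:5])=[CH2:1].C/[N:9]=[CH:3]/C1OCCO1`

What does the one group on C4 do to the barrier of `Br[C:4]([CH:7]=[CH2:5])=[CH2:1].C/[N:9]=[CH:3]/C1OCCO1>>C[N:9]1[CH2:5][CH:7]=[C:4](Br)[CH2:1][C@H:3]1C1OCCO1`?

I start with the drawing. The bromo member pairs `Br[C:4]([CH:7]=[CH2:5])=[CH2:1]` with `C/[N:9]=[CH:3]/C1OCCO1`. The methyl member swaps the bromine for a methyl group and has `C[C:4]([CH:7]=[CH2:5])=[CH2:1]` as its diene. Nothing else changes.

Now the bonds. Two bonds form: C1-C3 and C5-N9. I trace the new ring: N9, C5, C7, C4, C1 and C3 close up as a ring of six atoms. C3-N9 drops to a single bond. C1-C4 drops to a single bond as well, and so does C7-C5. C4-C7 rises to a double bond.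

Where is the group? It stands on C4. C4 takes part in neither new bond. It is next to C1, one end of C1-C3. C7 stands between C4 and C5, and C5 is one end of the other new bond.

I have three questions. How far apart do the two barriers lie? Does C1-C3, the bond beside the group, differ at the transition state? Does C5-N9, further off, differ too?

I need an energy now. What follows is electronic energy at ωB97M-V/def2-TZVP on geometries from B3LYP-D3(BJ)/def2-SVP in the gas phase, with each barrier counted from the separated molecules, wherever nothing else is named. On the barrier, going from the bromo member to the methyl member raises the barrier in electronic energy above the separated molecules at ωB97M-V/def2-TZVP//B3LYP-D3(BJ)/def2-SVP in the gas phase by 2.1 kcal/mol, from 20.0 kcal/mol to 22.1 kcal/mol.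

Now I set the two transition states side by side. I begin with the bond beside the group. C1-C3 at the transition state of the bromo member, 2.31 Å, is longer than that bond at the transition state of the methyl member, 2.26 Å. Then I go to the other new bond, at the C5 end of the diene. C5-N9 at the transition state of the bromo member, 2.03 Å, is shorter than that bond at the transition state of the methyl member, 2.07 Å.

I want bond orders next. By bond order is meant the Wiberg bond order in the IAO basis, at B3LYP-D3(BJ)/def2-SVP. How far have the two new bonds come? The mean share of their change in bond order that the two forming bonds have made at the transition state of the bromo member, 37%, and that at the transition state of the methyl member, 37%, are about the same. I take that as the finding and move on.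

Now I look inside the methyl member. Which of its new bonds has come further? At the transition state of the methyl member, C5-N9 and C1-C3 are about equally far along.

How evenly do the two bonds change in each member? The synchronicity at the transition state of the bromo member, 0.86, is smaller than that at the transition state of the methyl member, 0.93.

Where does the saddle point stand on the path? The transition state is early in both members.

Where does the step end? The bromo member ends at `CN1CC=C(Br)C[C@H]1C1OCCO1`, and the methyl member ends at `CC1=CCN(C)[C@H](C2OCCO2)C1`. The reaction energy in electronic energy between the separate, relaxed molecules of the two sides at ωB97M-V/def2-TZVP//B3LYP-D3(BJ)/def2-SVP in the gas phase for the bromo member, -37.3 kcal/mol, is lower than that for the methyl member, -35.6 kcal/mol.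

One check remains. I look at the barriers from the method that made the geometries. The barrier in electronic energy above the separated molecules at B3LYP-D3(BJ)/def2-SVP in the gas phase for the bromo member, 11.6 kcal/mol, is lower than that for the methyl member, 14.0 kcal/mol.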